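Which bonds have to be made and broken in `CCC(=O)[N-:8][N+:7](C)=[CH2:5].CC(=O)O[CH:4]=[CH2:2]>>CCC(=O)[N:8]1[N:7](C)[CH2:5][CH2:2][C@H:4]1OC(C)=O`?

The step drawn here, read from left to right, is a 1,3-dipolar cycloaddition of an azomethine imine to an alkene.

Two bonds form, C5-C2 and N8-C4. C5-N7 drops to a single bond, and C2-C4 drops to a single bond as well. Nothing breaks as drawn.

What does the first molecule bring to these bonds? It is a chain of three atoms, C5, N7 and N8. C5 is a methylene end, double-bonded to N7. N7 carries the positive charge and a methyl group. N8 carries the negative charge and the propanoyl group.

What does the second molecule bring? It is vinyl acetate. C2 is a methylene end, double-bonded to C4, and C4 carries one hydrogen and the acetoxy group, joined through its oxygen.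

What does the product look like? Its five-membered ring runs from N8 through N7, C5, C2 and C4 back to N8, and the molecule carries no formal charge. C5 and C2 are adjacent methylene groups. C4 is the one stereocentre, bonded to N8, C2, the acetoxy oxygen and a hydrogen.

The structures are the gas-phase ones throughout, and a solvent model is laid on them in single-point calculations; the barriers told here are electronic energies, all at B3LYP-D3(BJ)/def2-SVP; barriers are heights above the separated molecules. This step's numbers are for its endo transition state. This step's barrier is 8.8 kcal/mol in a conductor-like polarizable continuum model of acetonitrile and 8.0 kcal/mol in the SMD (solvation model based on density) continuum model of acetonitrile: the change of model shifts the barrier by -0.8 kcal/mol. With 247 steps of this class counted, the median of the shifts is -0.7 kcal/mol, and -1.2 kcal/mol to -0.4 kcal/mol is the span of eight in ten; this step, itself counted, lies within that span. As for a further step of this class, the barrier in the SMD model of acetonitrile is estimated as the one in the conductor-like model of acetonitrile less 0.7 kcal/mol, plus or minus 0.5 kcal/mol, the span's greatest distance from the median; such a margin leaves each model's own error aside; the margin of this class is larger than half of its median shift (0.5 kcal/mol against 0.7 kcal/mol): in eight of ten counted steps the barrier shifts the same way, by -1.2 kcal/mol at one end and -0.4 kcal/mol at the other. On the present step 8.8 kcal/mol less 0.7 kcal/mol comes out at 8.1 kcal/mol; computed in the SMD model of acetonitrile, the barrier is 8.0 kcal/mol, and that leaves 0.1 kcal/mol, inside the margin; without the 0.7 kcal/mol of the rule the gap is 0.8 kcal/mol. On the same geometries the more reliable ωB97M-V/def2-TZVP puts this step's gas-phase barrier 8.5 kcal/mol higher than B3LYP-D3(BJ)/def2-SVP does.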